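Notes to self on this step. Start with what hangs on the reacting atoms in `CO/[CH:7]=[CH:9]/[CH2:6][B:3](OC)OC.FC(F)[CH:4]=[O:8]>>CO[C@@H:7]([CH:9]=[CH2:6])[C@@H:4](C(F)F)[O:8][B:3](OC)OC`. The left side has two molecules. In the first, a three-carbon chain runs C7, C9, C6, with a double bond between C7 and C9, drawn trans. C7 carries a methoxy group and one hydrogen. C9 carries one hydrogen. C6 is a methylene carbon bearing the boron, B3, and B3 also carries two methoxy groups. So B3 has three bonds as drawn: one to carbon and two to oxygen. In the second molecule, the aldehyde, C4 is double-bonded to O8 and carries one hydrogen and a difluoromethyl group.

Now the right side, `[CH2:6]=[CH:9][C@H:7](OC)[C@H:4]([O:8][B:3](OC)OC)C(F)F`, atom by atom. C7 keeps its methoxy group and is now bonded to C4, so C7-C4 forms. B3 is no longer on C6 and is bonded to O8 instead: C6-B3 breaks and B3-O8 forms. The chain now ends in a vinyl group, so C9-C6 rises to a double bond and C7-C9 drops to a single bond. O8-C4 drops to a single bond as well. Note the two ends of the chain: the new carbon-carbon bond is at C7, the carbon with the methoxy group, while the boron comes off C6 at the opposite end. That makes two bonds forming, one breaking and three others changing order, all in the same step. C7 and C4 are both stereocentres in the product as drawn. C7 has methoxy, hydrogen, vinyl and C4 around it, and C4 has O8, hydrogen, difluoromethyl and C7. At the saddle point the reacting atoms form a ring of six atoms, a boat, running B3, O8, C4, C7, C9, C6 and back to B3.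

Energies are electronic, at B3LYP-D3(BJ)/def2-SVP; the barrier is counted from the complex of the two partners; each number in a solvent rests on single points at the gas-phase geometries and is set against the gas phase; 0.5 kcal/mol or less counts as about the same. The calculation finds a barrier of 15.0 kcal/mol in the gas phase for this saddle point. The conductor-like model lowers the barrier by 1.0 kcal/mol in acetonitrile and lowers it by 0.5 kcal/mol in toluene: the second counts as about the same as in the gas phase. SMD lowers the barrier by 1.1 kcal/mol in acetonitrile and lowers it by 0.4 kcal/mol in toluene: the second counts as about the same as in the gas phase. For each solvent the two continuum models, the conductor-like one and SMD, give barriers within 0.5 kcal/mol of each other. The charges are IAO charges. The labelled atoms as drawn are C7, C9 and C6 of the chain, the boron B3, and C4 and O8 of the aldehyde; at them C7-C4 and B3-O8 form, C6-B3 breaks, C9-C6 rises to a double bond, and C7-C9 and O8-C4 each drop to a single bond. The labelled atoms bear 0.24 e less charge, whatever its sign, at the transition state than at the reactant end of the path. Take 100 steps computed alike whose labelled atoms bear over 0.10 e less charge, signs aside, at the transition state: acetonitrile in the conductor-like model lowers the barrier in 31 of them, leaves it about the same in 35 and raises it in 34; this step is among the 31 with the lower barrier; in SMD acetonitrile lowers this step's barrier.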